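As drawn, the reaction `C/[N+:2]([CH2-:6])=[CH:9]/[C:3](C)=O.C[C:8](C(F)(F)F)=[CH2:7]>>C[N:2]1[CH2:6][CH2:7][C@:8](C)(C(F)(F)F)[C@@H:9]1[C:3](C)=O` places an acetyl group on C9 of the dipole `[CH2-:6]/[N+:2](C)=[CH:9]\[C:3](C)=O`, and C9 is one of the two dipole carbons that bond to the alkene `[CH2:7]=[C:8](C)C(F)(F)F`. C6 is the other, a methylene end, and N2 between them carries a methyl group. On the alkene, C8 bears a methyl group and the trifluoromethyl group, while C7 is a methylene end. C9-C8 forms, C6-C7 forms, and a ring of five atoms closes through N2. The second member, `[CH2-:6]/[N+:2](C)=[CH:9]\CC`, carries an ethyl group on C9 in place of the acetyl group. That is the only change in the drawing, and it stands on an atom that gains a bond.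

The forecaster reasoned that the dipole would supply the electron density, with its filled frontier orbital meeting the empty orbital of the alkene. The barrier should depend mainly on how high that filled orbital lies. The forecaster argued that an acetyl group on C9 would delocalize the dipole's charge into the carbonyl. That should lower the filled orbital, stabilize the reactant and leave C9 less nucleophilic. An ethyl group would do none of this, and the ethyl dipole should be high-lying and strongly nucleophilic. The forecaster concluded that the ethyl member would have the lower barrier. It also guessed how wide the gap would be.

The setting, unless another is named: electronic energy, ωB97M-V/def2-TZVP//B3LYP-D3(BJ)/def2-SVP, the gas phase, with a barrier measured from the separated molecules. The blind forecast that the ethyl member would have the lower barrier holds: the barrier in electronic energy above the separated molecules at ωB97M-V/def2-TZVP//B3LYP-D3(BJ)/def2-SVP in the gas phase for the acetyl member, 7.2 kcal/mol, is higher than that for the ethyl member, 0.4 kcal/mol. Between the two members, the barrier in electronic energy above the separated molecules at ωB97M-V/def2-TZVP//B3LYP-D3(BJ)/def2-SVP in the gas phase of the ethyl member lies 6.8 kcal/mol below that of the acetyl member. On the size of that gap, the blind forecast of 3.0 kcal/mol for the gap by which the ethyl member would lie below the other, both barriers taken in electronic energy above the separated molecules at ωB97M-V/def2-TZVP//B3LYP-D3(BJ)/def2-SVP in the gas phase, came out 3.8 kcal/mol too small.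

The transition states come next. By bond order is meant the Wiberg bond order in the IAO basis, by charge the IAO charge, at B3LYP-D3(BJ)/def2-SVP. The transition state is early in both members. The varied group stands on C9, and the bond to ask about next is C9-C8. The two members are about the same in the C9-C8 distance and the charge on C7, all at the transition state. The other forming bond is C6-C7, at the methylene end of the dipole. In the optimised structures, C6-C7 at the transition state of the acetyl member, 2.19 Å, is shorter than that bond at the transition state of the ethyl member, 2.41 Å. Within each member the two forming bonds can be set side by side: C6-C7 at the transition state of the acetyl member, 2.19 Å, is shorter than C9-C8, 2.62 Å, and C6-C7 at the transition state of the ethyl member, 2.41 Å, is shorter than C9-C8, 2.64 Å.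

The charges on the reacting carbons are the next thing to read. At the carbon that carries the varied group, the charge on C9 at the transition state of the ethyl member, -0.11 e, is more positive than that at the transition state of the acetyl member, -0.19 e. At the methylene end of the dipole, the charge on C6 at the transition state of the acetyl member, -0.20 e, is more positive than that at the transition state of the ethyl member, -0.31 e. On the alkene, at the carbon with the trifluoromethyl group, the charge on C8 at the transition state of the acetyl member, -0.07 e, is more positive than that at the transition state of the ethyl member, -0.10 e.

The step ends in the ring products `CC(=O)[C@@H]1N(C)CC[C@]1(C)C(F)(F)F` and `CC[C@@H]1N(C)CC[C@]1(C)C(F)(F)F`. The reaction energy in electronic energy between the separate, relaxed molecules of the two sides at ωB97M-V/def2-TZVP//B3LYP-D3(BJ)/def2-SVP in the gas phase for the acetyl member, -55.2 kcal/mol, is higher than that for the ethyl member, -69.5 kcal/mol. A second pair of barriers stands beside the first. The barrier in electronic energy above the separated molecules at B3LYP-D3(BJ)/def2-SVP in the gas phase for the ethyl member, -4.6 kcal/mol, is lower than that for the acetyl member, 1.5 kcal/mol.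

Does the C6-C7 distance at the transition state go along with the barrier in this pair?

In this pair the lower barrier in electronic energy above the separated molecules at ωB97M-V/def2-TZVP//B3LYP-D3(BJ)/def2-SVP in the gas phase goes with the longer C6-C7 distance at the transition state.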